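In `O=C[C:9]1=[CH:3][CH:10]=[CH:8][CH2:2][S:5](=O)(=O)[CH2:6]1` the sulfonyl group stands in a seven-membered ring, its sulfur S5 bonded to two methylene carbons, C2 and C6. The other neighbour of C2 is the alkene carbon C8, and the other neighbour of C6 is C9, the alkene carbon that carries the formyl group. The reaction as drawn is `O=C[C:9]1=[CH:3][CH:10]=[CH:8][CH2:2][S:5](=O)(=O)[CH2:6]1>>O=C[C:9](/[CH:3]=[CH:10]\[CH:8]=[CH2:2])=[CH2:6].O=[S:5]=O`. The step drawn here, read from left to right, is a cheletropic loss of sulfur dioxide from a 2,7-dihydrothiepine 1,1-dioxide to a hexa-1,3,5-triene whose middle double bond is cis along the chain. In the reactant, the ring runs C9, C3, C10, C8, C2, S5, C6 and back to C9, with double bonds drawn at C3-C9 and C8-C10. Both bonds to sulfur break: C2-S5 and C6-S5 are lost, and S5 leaves with its two oxygens as `O=S=O`. C2-C8 rises to a double bond, which makes C2 a methylene end. C9-C6 rises to a double bond, which makes C6 another methylene end. C8-C10 drops to a single bond, C10-C3 rises to a double bond, and C3-C9 drops to a single bond. The six-carbon chain of `[CH2:2]=[CH:8]/[CH:10]=[CH:3]\[C:9](=[CH2:6])C=O` runs C2, C8, C10, C3, C9, C6, with the formyl group on C9. The level is B3LYP-D3(BJ)/def2-SVP throughout, and the kind of energy is electronic; the structures are the gas-phase ones throughout, and a solvent model is laid on them in single-point calculations; every barrier is taken from the reactant at its lowest located minimum. For this step a barrier of 21.7 kcal/mol in the gas phase stands beside one of 22.9 kcal/mol in a conductor-like polarizable continuum model of toluene, and the shift is +1.2 kcal/mol. With 137 steps of this class counted, the median of the shifts is +0.6 kcal/mol, and +0.1 kcal/mol to +0.8 kcal/mol is the span of eight in ten; this step is one of the counted; it lies above that span. Turning to a further step of this class, the barrier in the gas phase plus 0.6 kcal/mol serves as the estimate of the one in the conductor-like model of toluene; the margin on that is 0.5 kcal/mol, the farthest that the span runs from its median; the margin speaks of the shift alone and leaves open whether the continuum model is right; more than half of the median shift is margin here (0.5 kcal/mol of 0.6 kcal/mol): the direction carries to a further step, the size much less so. This step's barrier by the rule is 21.7 kcal/mol plus 0.6 kcal/mol, which is 22.3 kcal/mol, while the conductor-like model of toluene gives 22.9 kcal/mol, and that leaves 0.6 kcal/mol, outside the margin; the barrier in the gas phase, left as it is, lies 1.2 kcal/mol from the value computed in the conductor-like model of toluene. B3LYP-D3(BJ)/def2-SVP puts this step's gas-phase barrier too low: on the same geometries ωB97M-V/def2-TZVP gives 38.0 kcal/mol.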